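Which carbon of the diene ends up on which carbon of the exocyclic double bond, and by which approach?

The diene is `F[C:7]([CH:4]=[CH2:9])=[CH2:1]`. Fluorine stands on C7, an inner carbon, and the two methylene ends are C1, next to C7, and C9, next to C4. The partner is `O=C1OCC[C:5]1=[CH2:2]`, a lactone ring of five atoms with a double bond C5-C2 that reaches out of the ring. C5 is a ring carbon beside the carbonyl group, and C2 is a free methylene end.

What are the ways to join them? In the para paths, C9-C5 forms and C1-C2 forms, giving `O=C1OCC[C@@:5]12[CH2:9][CH:4]=[C:7](F)[CH2:1][CH2:2]2`. In the meta paths the diene is turned round: C9-C2 forms and C1-C5 forms, giving `O=C1OCC[C@:5]12[CH2:2][CH2:9][CH:4]=[C:7](F)[CH2:1]2`. In either product C5 is a spiro centre shared by the lactone and a new six-membered ring, and C4-C7 rises to a double bond that carries the fluorine, while C1-C7, C4-C9 and C5-C2 drop to single bonds. Each way of joining comes in an exo and an endo shape, which makes four paths. In every one of them the reacting atoms form a ring of six atoms at the transition state.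

How far along the way does each transition state stand? For what comes now, the bond orders are of Wiberg's kind, in the IAO basis, at B3LYP-D3(BJ)/def2-SVP. By that measure, the transition state is early in all four paths.

Which of the two new bonds has come further on the exo para path? There C1-C2 stands at 45% of its change in bond order at the transition state of the exo para path, while C9-C5 stands at 25% of its change in bond order. The same path shows a synchronicity of 0.72 at the transition state of the exo para path.

What does turning the diene round do to this? On the exo meta path C9-C2 stands at 44% of its change in bond order at the transition state of the exo meta path, and C1-C5 stands at 27% of its change in bond order. Here the calculation finds a synchronicity of 0.75 at the transition state of the exo meta path.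

Do the endo shapes divide the work in another way? For endo meta, at the transition state of the endo meta path, C9-C2 is further along than C1-C5. For endo para, at the transition state of the endo para path, C9-C5 is less advanced than C1-C2.

How high is each barrier? A convention comes before the values: energies are given in electronic energy at ωB97M-V/def2-TZVP//B3LYP-D3(BJ)/def2-SVP in the gas phase, unless something else is named, and a barrier is counted from the separated molecules. The exo para path has an 18.4 kcal/mol barrier in electronic energy above the separated molecules at ωB97M-V/def2-TZVP//B3LYP-D3(BJ)/def2-SVP in the gas phase on the exo para path. The exo meta path has an 18.0 kcal/mol barrier in electronic energy above the separated molecules at ωB97M-V/def2-TZVP//B3LYP-D3(BJ)/def2-SVP in the gas phase on the exo meta path. The endo meta path comes to a 20.0 kcal/mol barrier in electronic energy above the separated molecules at ωB97M-V/def2-TZVP//B3LYP-D3(BJ)/def2-SVP in the gas phase on the endo meta path. The endo para path shows a 19.2 kcal/mol barrier in electronic energy above the separated molecules at ωB97M-V/def2-TZVP//B3LYP-D3(BJ)/def2-SVP in the gas phase on the endo para path. Across the four, the computed values span a range of 2.0 kcal/mol between the lowest and the highest value of the barrier in electronic energy above the separated molecules at ωB97M-V/def2-TZVP//B3LYP-D3(BJ)/def2-SVP in the gas phase in the series.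

What does the change from exo to endo mean within the meta pair? In the calculation, from the exo meta path to the endo meta path the barrier in electronic energy above the separated molecules at ωB97M-V/def2-TZVP//B3LYP-D3(BJ)/def2-SVP in the gas phase goes up by 2.0 kcal/mol, from 18.0 kcal/mol to 20.0 kcal/mol. Within the para pair, the barrier in electronic energy above the separated molecules at ωB97M-V/def2-TZVP//B3LYP-D3(BJ)/def2-SVP in the gas phase on the endo para path, 19.2 kcal/mol, and that on the exo para path, 18.4 kcal/mol, are about the same.

Do the products tell the paths apart? Set out in a row, in rising order of the reaction energy in electronic energy between the separate, relaxed molecules of the two sides at ωB97M-V/def2-TZVP//B3LYP-D3(BJ)/def2-SVP in the gas phase: the endo para path, -48.3 kcal/mol, and the exo para path, -48.3 kcal/mol, and the endo meta path, -48.1 kcal/mol, and the exo meta path, -48.1 kcal/mol, about the same.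

What remains between the two exo paths? As computed, the barrier in electronic energy above the separated molecules at ωB97M-V/def2-TZVP//B3LYP-D3(BJ)/def2-SVP in the gas phase of the exo para path and that of the exo meta path lie 0.4 kcal/mol apart, which counts as about the same. On the verdict, the exo meta path and the exo para path lie too close to name a winner.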